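Reading the drawings first: the methyl member starts from `C[C:6]#[N+:8][CH2-:5]`, the ethyl member from `CC[C:6]#[N+:8][CH2-:5]`, and both meet the same ring partner, `C1CO[CH:1]=[CH:4]C1`. Drawn in full, the methyl member runs `C[C:6]#[N+:8][CH2-:5].C1CO[CH:1]=[CH:4]C1>>C[C:6]1=[N:8][CH2:5][C@@H:1]2OCCC[C@H:4]12`. The ethyl member differs in one group and in nothing else. That group stands on C6 itself, and C6 is an atom that takes on a new bond, here to C4. N8 joins C6 to the methylene end C5, and C5 bonds to C1, the ring carbon that carries the oxygen. C4-C1 drops to a single bond, and C6-N8 drops from a triple to a double bond. The product as drawn holds a new five-membered ring.

From the structures one would expect the extra carbon to do little on the electronic side. The forecaster reasoned that methyl and ethyl are both weak donors of nearly equal strength. It thought the ethyl group would get in the way of the ring partner as C6 approaches C4. The forecaster expected some attractive contact with that ring to pay part of this back, but judged that the penalty would weigh slightly more. The forecaster concluded that the two barriers would be about the same, with the methyl member marginally lower.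

Energies are given in electronic energy at ωB97M-V/def2-TZVP//B3LYP-D3(BJ)/def2-SVP in the gas phase and a barrier is counted from the separated molecules, unless something else is named. Barrier against barrier, the blind forecast that the two barriers would come out about the same does not hold: the barrier in electronic energy above the separated molecules at ωB97M-V/def2-TZVP//B3LYP-D3(BJ)/def2-SVP in the gas phase for the ethyl member, 11.9 kcal/mol, is lower than that for the methyl member, 13.2 kcal/mol. The blind forecast of 0.4 kcal/mol for the gap between the two barriers in electronic energy above the separated molecules at ωB97M-V/def2-TZVP//B3LYP-D3(BJ)/def2-SVP in the gas phase came out 0.9 kcal/mol too small. Read from one member to the other, the barrier in electronic energy above the separated molecules at ωB97M-V/def2-TZVP//B3LYP-D3(BJ)/def2-SVP in the gas phase of the ethyl member lies 1.3 kcal/mol below that of the methyl member.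

Now the two saddle points. By bond order is meant the Wiberg bond order in the IAO basis, by charge the IAO charge, at B3LYP-D3(BJ)/def2-SVP. The varied group stands on C6. The bond to ask about is C6-C4, with C5-C1 as its partner. C5-C1 and C6-C4 are about equally far along at the transition state of the methyl member, and at the transition state of the ethyl member, C5-C1 and C6-C4 are about equally far along. Along the path, the transition state is early in both members. The two members are about the same in the mean share of their change in bond order that the two forming bonds have made, the charge on C6, the charge on C5, the charge on C4, the charge on C1 and the synchronicity, all at the transition state.

Then the end of the step: the reaction energy in electronic energy between the separate, relaxed molecules of the two sides at ωB97M-V/def2-TZVP//B3LYP-D3(BJ)/def2-SVP in the gas phase for the ethyl member, -75.2 kcal/mol, is lower than that for the methyl member, -72.9 kcal/mol. One last check, on the level used for the geometries: the barrier in electronic energy above the separated molecules at B3LYP-D3(BJ)/def2-SVP in the gas phase for the methyl member, 9.8 kcal/mol, is higher than that for the ethyl member, 8.7 kcal/mol.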